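What sits on the reacting atoms? In the reactant, `C#[C:3][CH:7](N)[CH2:4][C:5](=O)O`, C7 bears an amino group, one hydrogen and an ethynyl group, whose inner carbon is C3. C4 is a methylene group between C7 and C5, and C5 is the carbon of a carboxylic acid group. The reaction as drawn is `C#[C:3][CH:7](N)[CH2:4][C:5](=O)O>>N[CH:7]=[CH2:4].C#[C:3][C:5](=O)O`. The bonds that change in this step: a carbon-carbon bond forms, two carbon-carbon bonds break and a carbon-carbon single bond becomes a double bond; the members of its class, steps that start from one molecule, drawn from two public data sets and recomputed here, share this pattern. For the class it counts which bonds change and which of them share an atom, nothing else in the molecule; no member has more than 10 non-hydrogen atoms.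

Which atoms do these changes join and part? C7-C3 breaks and C4-C5 breaks. C5-C3 forms, and C7-C4 rises to a double bond.

What shape do the reacting atoms take at the saddle point? There C3, C7, C4 and C5 form a ring of four atoms.

What does each reacting atom bear in the products? One molecule is `N[CH:7]=[CH2:4]`: C7 bears the amino group and one hydrogen on its double bond to C4, and C4 is a methylene end. The other is `C#[C:3][C:5](=O)O`: the acid carbon C5 now bears the ethynyl group directly through C3.

Measured from the minimum at the reactant end of the path, the two barriers share one level, B3LYP-D3(BJ)/def2-SVP in the gas phase, which also gave geometries and harmonic frequencies; in this class one molecule passes through the saddle point. Vibrations keep half a quantum each even at absolute zero: the zero-point energy; its change on the way to the saddle point goes into the barrier. With zero-point energy the barrier of this step reads 68.3 kcal/mol, in electronic energy 71.0 kcal/mol: they differ by the correction, -2.7 kcal/mol. 406 steps of the class are counted: their median correction is -2.8 kcal/mol, and four of five run from -3.8 kcal/mol to -2.0 kcal/mol; this step's correction lies inside that range. An estimate for a further step of the class: its electronic barrier with 2.8 kcal/mol taken off, give or take 1.0 kcal/mol; at least four counted steps in five bear that out. What the median correction gives here, 68.2 kcal/mol, misses the computed 68.3 kcal/mol by 0.1 kcal/mol: inside the margin.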